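Begin at the reactant end, with the structures alone and nothing taken on trust; the reaction as drawn is `O=C1CC[N+:8](=[CH2:1])[N-:3]1.C/[N:6]=[CH:5]/CCC#N>>C[N:6]1[CH2:1][N:8]2CCC(=O)[N:3]2[C@@H:5]1CCC#N`.

As drawn, from left to right, this step is a 1,3-dipolar cycloaddition of an azomethine imine to an imine.

One molecule, `[CH2:1]=[N+:8]1CCC(=O)[N-:3]1`, is a five-membered ring with two nitrogens side by side. N8 carries the formal positive charge and a double bond to the methylene carbon C1, which stands outside the ring. N3 carries the formal negative charge and is bonded to N8 and to the carbonyl carbon of the ring. The other molecule, `C/[N:6]=[CH:5]/CCC#N`, is an open chain. C5 and N6 are joined by a double bond; N6 bears a methyl group, and C5 bears a chain of two methylene groups that ends in the cyano group. The product, `C[N:6]1[CH2:1][N:8]2CCC(=O)[N:3]2[C@@H:5]1CCC#N`, holds two five-membered rings that share a nitrogen-nitrogen bond. In the product C5 is a stereocentre.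

Set the drawings side by side and the bonds can be read off. Two bonds form, C1-N6 and N3-C5. C1-N8 drops to a single bond, and N6-C5 drops to a single bond.

Numbers now enter, and a sceptic asks first what they count from: unless something else is named, barriers are counted from the complex of the two partners and given in electronic energy, in the gas phase, at B3LYP-D3(BJ)/def2-SVP. The bond orders are of Wiberg's kind, in the IAO basis and the charges are IAO charges.

Look at C1 and N6, and at N3 and C5: how far apart do they stand near the start of the stretch, and at what energy? Once 2% of the stretch of the path in which the bonds change lies behind, the electronic energy at B3LYP-D3(BJ)/def2-SVP in the gas phase has come to 12.1 kcal/mol above the complex of the two partners; C1-N6 measures 2.78 Å (bond order 0.04), N3-C5 measures 2.57 Å (0.06).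

And further on, what separates C1 from N6, and N3 from C5, and how high is the energy by then? Once 49% of that stretch lies behind, the energy has come to 24.0 kcal/mol; C1-N6 measures 2.10 Å (bond order 0.34), N3-C5 measures 2.18 Å (0.29). At 49% of that stretch the path is not yet at its end: the energy there lies 39.8 kcal/mol above the minimum at the product end of the path. The calculation finds a -15.8 kcal/mol reaction energy between the minima at the two ends of the path, in electronic energy at B3LYP-D3(BJ)/def2-SVP in the gas phase.

Where does the transition state lie? The transition state comes at 57% of the stretch of the path in which the bonds change. Its shape in the calculation is exo: the methyl group on N6, the imine's nitrogen, points away from N8, the middle atom of the dipole.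

How high does it stand? The climb to it is a barrier of 24.8 kcal/mol above the complex of the two partners, in electronic energy at B3LYP-D3(BJ)/def2-SVP in the gas phase, with a barrier of 25.4 kcal/mol above the complex of the two partners, in electronic energy at ωB97M-V/def2-TZVP//B3LYP-D3(BJ)/def2-SVP in the gas phase beside it.

How far have the two forming bonds come at that point? Early or late is judged here by the bond orders: on average the two forming bonds have come 43% of their way at the transition state (early under 40%, late over 60%), which makes it central; the place on the way, in per cent of the stretch, is a second measure. Along the path the bonds change in one stage.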